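In `[H]/N=[CH:6]\[C:3](=C)[CH:1]=O>>C=[C:3]=[C:6]=N.O=[CH2:1]` the bond to be made is C1-H6, and the bonds to be broken are C6-H6 and C3-C1. In this step a carbon-hydrogen bond forms, a carbon-carbon bond breaks, a carbon-hydrogen bond breaks and a carbon-carbon single bond becomes a double bond; the steps of its class, steps that start from one molecule, taken from two public data sets and computed anew, all share this pattern of bonds between the same elements. In the steps of one class the same bonds change and the same ones share an atom; the members have at most 10 non-hydrogen atoms.

The reactant `[H]/N=[CH:6]\[C:3](=C)[CH:1]=O` is a small branched molecule with C3 at its centre. C3 has three carbon neighbours: a terminal methylene carbon joined by a double bond, the aldehyde carbon C1, and the imine carbon C6. C1 bears one hydrogen and a double bond to oxygen. C6 bears H6 and a double bond to a nitrogen that carries a hydrogen of its own. H6 passes from C6 to C1, and C1 leaves C3 with its oxygen. At the saddle point the reacting atoms C1, H6, C6 and C3 form a ring of four atoms. The products are two separate molecules. In `C=[C:3]=[C:6]=N`, C3-C6 rises to a double bond, giving a chain of three consecutive double bonds that runs from the methylene carbon through C3 and C6 to nitrogen, and C6 bears no hydrogen. In `[CH2:1]=O`, formaldehyde, C1 bears the former H6 beside its original hydrogen and its oxygen.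

Counted from the minimum at the reactant end of the path: electronic energies, gas phase, geometries from B3LYP-D3(BJ)/def2-SVP throughout. At B3LYP/def2-SVP this step's barrier is 81.0 kcal/mol, at B3LYP-D3(BJ)/def2-SVP 81.4 kcal/mol: a move by +0.4 kcal/mol. Its class, 309 steps computed alike, has a median of -0.2 kcal/mol for that change, with eight of ten from -0.6 kcal/mol to +0.3 kcal/mol: this step lies over the upper end of that span. A small median move, -0.2 kcal/mol: the allowance is what to mind; take the barrier at B3LYP/def2-SVP of a next step computed alike and add the median of its class; the barrier at B3LYP-D3(BJ)/def2-SVP should lie within 0.5 kcal/mol of that: of the steps counted, eight of ten or more bear that out. Left as it stands, this step's 81.0 kcal/mol at B3LYP/def2-SVP lies 0.4 kcal/mol from its barrier at B3LYP-D3(BJ)/def2-SVP; the sum with the median, 80.8 kcal/mol, is 0.6 kcal/mol off, outside the allowance; here the barrier at B3LYP/def2-SVP taken as it is lies nearer than the sum. The 309 steps counted include this step.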